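`O=c1o[cH:9][cH:8][cH:2][cH:3]1.Fc1c(F)c(F)c([CH:4]=[CH2:1])c(F)c1F>>O=C1O[C@H:9]2[CH:8]=[CH:2][C@@H:3]1[CH2:1][C@H:4]2c1c(F)c(F)c(F)c(F)c1F`

`O=c1o[cH:9][cH:8][cH:2][cH:3]1.C1CC1[CH:4]=[CH2:1]>>O=C1O[C@H:9]2[CH:8]=[CH:2][C@@H:3]1[CH2:1][C@H:4]2C1CC1`

Read from left to right, both reactions drawn here are of one class: each is a Diels-Alder reaction of a 2-pyrone with an alkene.

The single change between the two drawings is the group on C4: a pentafluorophenyl ring in the pentafluorophenyl member, a cyclopropyl ring in the cyclopropyl member. The pyrone is the same molecule in both, a six-membered lactone ring made of one ring oxygen, the carbonyl carbon and four further carbons. Going round from the ring oxygen, those four carbons are C9, C8, C2 and C3, and C3 is bonded to the carbonyl carbon. As drawn they make up the diene, with double bonds C8-C9 and C3-C2. The partner in each reaction is an alkene, with C1 as its methylene end and C4 as the carbon carrying the group. The pentafluorophenyl group is a benzene ring joined through one carbon, with a fluorine on each of the other five. The cyclopropyl group is a three-membered carbon ring joined through one of its carbons.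

In both reactions two bonds form, C3-C1 and C9-C4, and no bond breaks. C1-C4, C3-C2 and C8-C9 each drop to a single bond, and C2-C8 rises to a double bond. The varied group sits directly on C4, an end of the new bond C9-C4.

Each product is a bridged bicyclic lactone. C3 and C9 are its bridgeheads, linked by three two-atom bridges: the carbonyl carbon with the ring oxygen, the C2-C8 double bond, and C1-C4 with the group on C4.

A barrier means, for both members, the height above the separated molecules; electronic energy and the level B3LYP-D3(BJ)/def2-SVP apply to every barrier here; no structure is optimised anew in the solvent model: the geometries are the gas-phase ones; a gap is called only where it is larger than 1.0 kcal/mol.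

The pentafluorophenyl member comes to a barrier of 15.5 kcal/mol in the gas phase, the cyclopropyl member to one of 17.6 kcal/mol; the gap is 2.1 kcal/mol, and the lower barrier is the pentafluorophenyl member's.

In a conductor-like polarizable continuum model of toluene one finds a barrier of 15.5 kcal/mol for the pentafluorophenyl member and of 18.0 kcal/mol for the cyclopropyl member: the two lie 2.5 kcal/mol apart, and the pentafluorophenyl member has the lower barrier.

Set against the gas phase, the conductor-like model of toluene moves the pentafluorophenyl member's barrier by 0.0 kcal/mol and the cyclopropyl member's by +0.4 kcal/mol; taken as the cyclopropyl member's barrier less the pentafluorophenyl member's, the gap is +2.1 kcal/mol in the gas phase and +2.5 kcal/mol in the conductor-like model of toluene, a move of 0.4 kcal/mol.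

With 183 pairs of 132 reactions of this class counted, a barrier's move has a median size of 0.3 kcal/mol, a gap's move one of 0.3 kcal/mol, and eight of ten gaps move by no more than 0.6 kcal/mol; 132 of the pairs have a gap that is called in the gas phase: in the conductor-like model of toluene the order is kept in 124 of these, turned round in none and too close to call in 8; the count takes in this pair too.

Turning to a further pair of the class, what the gap is in the gas phase serves as the estimate in the conductor-like model of toluene, and eight of ten stay within 0.6 kcal/mol of that; a barrier by itself moves by 0.3 kcal/mol in the median, no further than a gap (0.3 kcal/mol); none of these numbers says how accurate the continuum model is.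

This pair's gap moves by 0.4 kcal/mol, within the allowance of 0.6 kcal/mol; the pair's order holds: the pentafluorophenyl member has the lower barrier in the gas phase and in the conductor-like model of toluene.

How often such an estimate holds was counted on some computed cases of the class; for further cases it may hold less often.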